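`CC[C:9]#[N+:6][CH2-:2].[CH2:8]=[CH2:5]`

Ethyl group on C9, nothing but hydrogens on C2, C5 and C8. N6 stands between C9 and C2, with a formal plus charge on N6 and a formal minus charge on C2. The full drawing: `CC[C:9]#[N+:6][CH2-:2].[CH2:8]=[CH2:5]>>CC[C:9]1=[N:6][CH2:2][CH2:5][CH2:8]1`. C9-C8 forms, C2-C5 forms, C9-N6 drops from a triple to a double bond, and C8-C5 drops to a single bond. The product is a five-membered ring with the ethyl group still attached.

The step drawn here, read from left to right, is a 1,3-dipolar cycloaddition of a nitrile ylide to an alkene.

This step has one saddle point, but what number do I write down for its barrier? How far does that number move from one kind of energy to the next? And from which starting point is it counted?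

Convention for these notes: the setting, unless another is named: electronic energy, ωB97M-V/def2-TZVP//B3LYP-D3(BJ)/def2-SVP, the gas phase, with a barrier measured from the separated molecules.

The bare starting value is a 4.9 kcal/mol barrier above the separated molecules, in electronic energy at ωB97M-V/def2-TZVP//B3LYP-D3(BJ)/def2-SVP in the gas phase. Zero-point energy comes next, with a 6.5 kcal/mol barrier above the separated molecules, in electronic energy with zero-point energy at ωB97M-V/def2-TZVP//B3LYP-D3(BJ)/def2-SVP in the gas phase. For enthalpy, the calculation has a 5.7 kcal/mol barrier above the separated molecules, in enthalpy at ωB97M-V/def2-TZVP//B3LYP-D3(BJ)/def2-SVP in the gas phase. The next rung is free energy, where the harmonic treatment gives a 16.9 kcal/mol barrier above the separated molecules, in free energy (harmonic, 1 atm) at ωB97M-V/def2-TZVP//B3LYP-D3(BJ)/def2-SVP in the gas phase.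

Low modes need a note to myself: Grimme's treatment gives each vibration an entropy between that of a harmonic oscillator and that of a free rotor, the softer the vibration the closer to the rotor, and it leaves zero-point energy and enthalpy harmonic. With that treatment the count stands at a 17.2 kcal/mol barrier above the separated molecules, in free energy (low modes after Grimme, 1 atm) at ωB97M-V/def2-TZVP//B3LYP-D3(BJ)/def2-SVP in the gas phase.

Last on this ladder is the standard state. The harmonic version there is a 15.0 kcal/mol barrier above the separated molecules, in free energy (harmonic, 1 M) at ωB97M-V/def2-TZVP//B3LYP-D3(BJ)/def2-SVP in the gas phase, and the Grimme version is a 15.3 kcal/mol barrier above the separated molecules, in free energy (low modes after Grimme, 1 M) at ωB97M-V/def2-TZVP//B3LYP-D3(BJ)/def2-SVP in the gas phase.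

Now the other starting point. The two molecules also form a complex at the reactant end, and counting from it yields a 6.5 kcal/mol barrier above the complex of the two partners, in electronic energy at ωB97M-V/def2-TZVP//B3LYP-D3(BJ)/def2-SVP in the gas phase. Counted from the complex of the two partners the barrier in electronic energy at B3LYP-D3(BJ)/def2-SVP in the gas phase is 2.4 kcal/mol higher than counted from the separated molecules. Keep basis-set superposition in mind: with a double-zeta basis, partners that sit close use each other's basis functions, so the complex and the saddle point both come out a few kcal/mol too low relative to the separated molecules.

Now the far end of the path. The geometry level has a reaction energy that comes to -71.4 kcal/mol between the minima at the two ends of the path, in electronic energy at B3LYP-D3(BJ)/def2-SVP in the gas phase. The step shows a reaction energy that comes to -77.9 kcal/mol between the minima at the two ends of the path, in electronic energy at ωB97M-V/def2-TZVP//B3LYP-D3(BJ)/def2-SVP in the gas phase.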